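`Br[C:4]#[N+:8][O-:3].COC(=O)[C:9]1=[CH:1]CCC1=O`

Five atoms make up the ring in which the bonds change: C4, N8 and O3 of `[O-][N+]#CBr`, and C9 and C1, the two alkene carbons of a cyclic enone. All four members of this series run one kind of reaction, which for the methoxycarbonyl member is written `Br[C:4]#[N+:8][O-:3].COC(=O)[C:9]1=[CH:1]CCC1=O>>COC(=O)[C@@:9]12C(=O)CC[C@@H:1]1[C:4](Br)=[N:8][O:3]2`. Two bonds form, C4-C1 and O3-C9, and they close the new ring. C1-C9 drops to a single bond, while C4-N8, a triple bond as drawn in the reactant, stands as a double bond in the product. Bromine stays on C4 in every member, and the ring carbonyl group next to C9 remains in place. In each product, the new ring shares C1-C9 with the carbocycle of the enone.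

What differs sits on C9 alone, the atom that takes up O3. C1 carries a hydrogen in every member. On C9, `COC(=O)[C:9]1=[CH:1]CCC1=O` carries a methoxycarbonyl group and `O=C1CC[CH:1]=[C:9]1Br` a bromine atom, while `C[C:9]1=[CH:1]CCC1=O` carries a methyl group and `CO[C:9]1=[CH:1]CCC1=O` a methoxy group. The methoxycarbonyl and methyl groups are attached through carbon, the methoxy group through oxygen, and the bromo member has a halogen directly on C9. In the bromo product, C4 and C9 each bear a bromine atom.

The variation therefore lies on one end of the reacting alkene, and the questions are plain ones. How high is the climb for each group on C9? Which other quantity changes from member to member along with it?

What follows is electronic energy at ωB97M-V/def2-TZVP on geometries from B3LYP-D3(BJ)/def2-SVP in the gas phase wherever nothing else is named, with each barrier counted from the separated molecules. For the climb to the transition state, in rising order of the barrier in electronic energy above the separated molecules at ωB97M-V/def2-TZVP//B3LYP-D3(BJ)/def2-SVP in the gas phase: the methoxy member, 8.8 kcal/mol, and the methoxycarbonyl member, 9.0 kcal/mol, about the same; the methyl member, 10.9 kcal/mol, and the bromo member, 11.6 kcal/mol, about the same. Across the series this amounts to a range of 2.8 kcal/mol between the lowest and the highest value of the barrier in electronic energy above the separated molecules at ωB97M-V/def2-TZVP//B3LYP-D3(BJ)/def2-SVP in the gas phase in the series. A second evaluation of the same climb spans a range of 4.3 kcal/mol between the lowest and the highest value of the barrier in electronic energy above the separated molecules at B3LYP-D3(BJ)/def2-SVP in the gas phase in the series.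

Now the energy between the two sides of the reaction. With the methoxycarbonyl group on C9, the calculation arrives at a reaction energy of -50.8 kcal/mol in electronic energy between the separate, relaxed molecules of the two sides at ωB97M-V/def2-TZVP//B3LYP-D3(BJ)/def2-SVP in the gas phase for the methoxycarbonyl member. The bromine atom in that place leads to a reaction energy of -51.3 kcal/mol in electronic energy between the separate, relaxed molecules of the two sides at ωB97M-V/def2-TZVP//B3LYP-D3(BJ)/def2-SVP in the gas phase for the bromo member. The methyl group gives a reaction energy of -52.2 kcal/mol in electronic energy between the separate, relaxed molecules of the two sides at ωB97M-V/def2-TZVP//B3LYP-D3(BJ)/def2-SVP in the gas phase for the methyl member. Placing the methoxy group on C9 yields a reaction energy of -54.7 kcal/mol in electronic energy between the separate, relaxed molecules of the two sides at ωB97M-V/def2-TZVP//B3LYP-D3(BJ)/def2-SVP in the gas phase for the methoxy member.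

Does the reaction energy go along with the barrier here?

Among the four members, in two of the three pairs that differ in both, the lower barrier in electronic energy above the separated molecules at ωB97M-V/def2-TZVP//B3LYP-D3(BJ)/def2-SVP in the gas phase goes with the lower reaction energy between the separate, relaxed molecules of the two sides, in the other one with the higher: the two do not go one way together; in one further pair the barrier differs though the reaction energy does not.

The next question concerns the two forming bonds. How far has each come at the transition state? Bond orders are Wiberg bond orders in the IAO basis, at B3LYP-D3(BJ)/def2-SVP. Across the four structures, the transition state is early in all four members. On average the two forming bonds stand at 24% of their change in bond order at the transition state of the methoxycarbonyl member, while on average the two forming bonds stand at 23% of their change in bond order at the transition state of the bromo member. On average the two forming bonds stand at 22% of their change in bond order at the transition state of the methyl member, while on average the two forming bonds stand at 18% of their change in bond order at the transition state of the methoxy member.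

The two bonds can also be taken one at a time. Bond by bond, C4-C1 stands at 31% of its change in bond order at the transition state of the bromo member, and O3-C9 stands at 15% of its change in bond order. At the transition state of the bromo member, O3-C9 is less advanced than C4-C1. With the methoxy group on C9, C4-C1 stands at 25% of its change in bond order at the transition state of the methoxy member, and O3-C9 stands at 10% of its change in bond order.

How evenly do the two bonds change in each member? The calculation assigns a synchronicity of 0.69 at the transition state of the methoxycarbonyl member, beside a synchronicity of 0.66 at the transition state of the bromo member. Next to these stand a synchronicity of 0.74 at the transition state of the methyl member and a synchronicity of 0.59 at the transition state of the methoxy member.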